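I start with what the forecaster could see. It had the two drawn structures, the list of bonds that change, the method and the medium. It had no energy, no length, no bond order. I put myself in the same seat and read the drawing.

The reactant is `C[C:5](=O)[CH2:4]C[C:9](C)=[C:2](C)C`. It is an open chain. An acetyl group sits at one end, with C5 as its carbonyl carbon. C5 is bonded to the methylene C4. One further methylene links C4 to C9. C9 carries a methyl group and is doubly bonded to C2. C2 carries two methyl groups.

The product is `C[C:5](=O)[C:2](C)(C)[C:9]1(C)C[CH2:4]1`. Now C5 is attached to C2, and C9 sits in a three-membered ring with C4 and the unlabelled methylene. I go through the bonds one at a time. C4-C5 breaks. C4-C9 forms. C5-C2 forms. C9-C2 drops to a single bond. The acetyl group has left C4 and arrived on C2. The methylene it left has closed onto C9.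

Now the forecaster's reasoning, in brief. The forecaster pictured one continuous motion in which C4-C5 splits and both ends are caught by the double bond. It reasoned that the breaking bond is an ordinary carbon-carbon single bond with nothing nearby to help it. It thought the carbonyl would steady the migrating acetyl carbon only slightly. The forecaster argued that a small ring in the product should leave the reaction without any pull toward the product side. From all this it expected a very high barrier. On geometry, the forecaster reasoned that the acetyl carbon would approach a carbon that already bears two methyl groups, so that C5-C2 should trail. It therefore expected C4-C9 to be the shorter of the two new contacts at the saddle point. The forecaster judged that breaking and making would be roughly balanced, so the transition state should be central.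

I commit to that as the expectation and move to the calculation. Geometry comes before energy. At the saddle point the reacting atoms C4, C5, C2 and C9 form a ring of four atoms. I take the ring-closing contact. The optimised saddle point has C4-C9 at 2.04 Å at the transition state. The forecast of 2.15 Å for C4-C9 was 0.11 Å too long, which counts as a hit. For scale, the finished ring bond has C4-C9 at 1.51 Å at the product end of the path.

Next the acetyl carbon and its new partner. Here the structure shows C5-C2 at 1.66 Å at the transition state. On this distance, the forecast of 2.25 Å for C5-C2 was 0.59 Å too long. Side by side, C5-C2 at the transition state, 1.66 Å, is shorter than C4-C9, 2.04 Å. The blind forecast that C5-C2 would trail, leaving C4-C9 the shorter contact, does not hold. The bond being given up stands as C4-C5 at 1.97 Å at the transition state.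

How far has each bond come? One convention is needed here: by bond order is meant the Wiberg bond order in the IAO basis, by charge the IAO charge. For the acetyl transfer, C5-C2 stands at 80% of its change in bond order at the transition state. For the ring closure, C4-C9 stands at 29% of its change in bond order. For the bond that breaks, C4-C5 stands at 45% of its change in bond order. On average the three forming and breaking bonds stand at 51% of their change in bond order. Where does that put the saddle point on the path? The blind forecast that the transition state would be central holds: this is a central transition state.

I also check one charge. C9 carries -0.01 e on C9 at the reactant end of the path and 0.20 e on C9 at the transition state.

Only the height is left. A second convention: barriers are counted from the minimum at the reactant end of the path; unless something else is named they are given in electronic energy, in the gas phase, at B3LYP-D3(BJ)/def2-SVP. The two ends of the path are separated by a reaction energy of 8.7 kcal/mol in electronic energy between the minima at the two ends of the path at B3LYP-D3(BJ)/def2-SVP in the gas phase. I look at the two single-point methods to see what they say. One yields a 70.0 kcal/mol barrier in electronic energy above the minimum at the reactant end of the path at M06-2X/def2-TZVP//B3LYP-D3(BJ)/def2-SVP in the gas phase. The other yields a 69.6 kcal/mol barrier in electronic energy above the minimum at the reactant end of the path at ωB97M-V/def2-TZVP//B3LYP-D3(BJ)/def2-SVP in the gas phase. The climb to the saddle point comes out as a 69.9 kcal/mol barrier in electronic energy above the minimum at the reactant end of the path at B3LYP-D3(BJ)/def2-SVP in the gas phase. The blind forecast of 62.0 kcal/mol for the barrier in electronic energy above the minimum at the reactant end of the path at B3LYP-D3(BJ)/def2-SVP in the gas phase was 7.9 kcal/mol too low.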